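At the saddle point of `N#CCC[N+:3]([B-:8](F)(F)[CH2:7][CH:6]=[CH2:4])=[CH2:9]>>N#CCC[N:3]([B:8](F)F)[CH2:9][CH2:4][CH:6]=[CH2:7]`, six atoms form the ring in which the bonds change: C4, C6, C7, B8, N3 and C9. The calculation has that ring as a chair. On the left, B8 carries two fluorine atoms, the allyl chain through C7, and N3, and it bears the negative formal charge. N3 bears the positive formal charge, a double bond to C9 and the chain that ends in the cyano group. Which bonds must change? C4-C9 forms and C7-B8 breaks. C6-C7 rises to a double bond, while C4-C6 and N3-C9 each drop to a single bond. As drawn, from left to right, this step is a transfer of the allyl group from boron to the imine carbon within the adduct of an allylborane with an imine, over a ring of six, giving an aminoborane.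

What has to be known about this step? How high does the saddle point stand above the reactant, and what does that figure look like at other levels? The saddle point and the minima on both sides were optimised at B3LYP-D3(BJ)/def2-SVP, and every other level is a single point on those structures. One convention comes before any energy: unless the sentence names something else, read every energy as electronic energy at B3LYP-D3(BJ)/def2-SVP in the gas phase and every barrier as measured from the reactant at its lowest located minimum.

The height at the geometry's own level needs stating before anything else, and the calculation has a barrier of 4.9 kcal/mol above the reactant at its lowest located minimum, in electronic energy at B3LYP-D3(BJ)/def2-SVP in the gas phase. Can one figure be taken alone? Keep the basis set and change the functional: the first case is a barrier of 6.0 kcal/mol above the reactant at its lowest located minimum, in electronic energy at B3LYP/def2-SVP//B3LYP-D3(BJ)/def2-SVP in the gas phase. The second case is a barrier of 3.0 kcal/mol above the reactant at its lowest located minimum, in electronic energy at PBE0-D3(BJ)/def2-SVP//B3LYP-D3(BJ)/def2-SVP in the gas phase. A change of basis set under the original functional brings a barrier of 4.4 kcal/mol above the reactant at its lowest located minimum, in electronic energy at B3LYP-D3(BJ)/6-31G(d)//B3LYP-D3(BJ)/def2-SVP in the gas phase. Two levels remain that differ in both functional and basis set. One of them has a barrier of 7.2 kcal/mol above the reactant at its lowest located minimum, in electronic energy at M06-2X/6-311+G(d,p)//B3LYP-D3(BJ)/def2-SVP in the gas phase. The other has a barrier of 7.7 kcal/mol above the reactant at its lowest located minimum, in electronic energy at ωB97X-D/6-311+G(d,p)//B3LYP-D3(BJ)/def2-SVP in the gas phase.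

What separates the two ends of the step? The starting figure is a reaction energy of -23.8 kcal/mol between the reactant and the product, each at its lowest located minimum, in electronic energy at B3LYP-D3(BJ)/def2-SVP in the gas phase. Next comes a reaction energy of -24.6 kcal/mol between the reactant and the product, each at its lowest located minimum, in electronic energy at B3LYP/def2-SVP//B3LYP-D3(BJ)/def2-SVP in the gas phase. Beside it stands a reaction energy of -25.3 kcal/mol between the reactant and the product, each at its lowest located minimum, in electronic energy at PBE0-D3(BJ)/def2-SVP//B3LYP-D3(BJ)/def2-SVP in the gas phase. The change of basis set brings a reaction energy of -24.3 kcal/mol between the reactant and the product, each at its lowest located minimum, in electronic energy at B3LYP-D3(BJ)/6-31G(d)//B3LYP-D3(BJ)/def2-SVP in the gas phase. The last two are a reaction energy of -23.7 kcal/mol between the reactant and the product, each at its lowest located minimum, in electronic energy at M06-2X/6-311+G(d,p)//B3LYP-D3(BJ)/def2-SVP in the gas phase, and a reaction energy of -24.9 kcal/mol between the reactant and the product, each at its lowest located minimum, in electronic energy at ωB97X-D/6-311+G(d,p)//B3LYP-D3(BJ)/def2-SVP in the gas phase.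

A sceptic still has to ask how far each barrier stands from the starting figure, level by level. For the first of the functionals, in electronic energy in the gas phase, the change from B3LYP-D3(BJ)/def2-SVP to B3LYP/def2-SVP//B3LYP-D3(BJ)/def2-SVP raises the barrier, counted from the reactant at its lowest located minimum, by 1.1 kcal/mol. For the second, in electronic energy in the gas phase, the change from B3LYP-D3(BJ)/def2-SVP to PBE0-D3(BJ)/def2-SVP//B3LYP-D3(BJ)/def2-SVP lowers the barrier, counted from the reactant at its lowest located minimum, by 1.9 kcal/mol. For the change of basis set, in electronic energy in the gas phase, the change from B3LYP-D3(BJ)/def2-SVP to B3LYP-D3(BJ)/6-31G(d)//B3LYP-D3(BJ)/def2-SVP moves the barrier, counted from the reactant at its lowest located minimum, by 0.5 kcal/mol: the two values count as about the same. Of the remaining pair, the first case is this: in electronic energy in the gas phase, the change from B3LYP-D3(BJ)/def2-SVP to M06-2X/6-311+G(d,p)//B3LYP-D3(BJ)/def2-SVP raises the barrier, counted from the reactant at its lowest located minimum, by 2.3 kcal/mol. And for the last level, in electronic energy in the gas phase, the change from B3LYP-D3(BJ)/def2-SVP to ωB97X-D/6-311+G(d,p)//B3LYP-D3(BJ)/def2-SVP raises the barrier, counted from the reactant at its lowest located minimum, by 2.8 kcal/mol.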